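The question is how high the barrier of the step `[BH3-:4][NH3+:5].C[C@@H](C1CCC1)[CH:8]=[O:3]>>[BH2:4][NH2:5].C[C@@H](C1CCC1)[CH2:8][OH:3]` stands, how long its changing bonds are at the transition state, and where that transition state lies on the path.

A forecaster could see the structures, the bonds that change, the level and the medium, and could see no number of the calculation. As drawn, from left to right, this step is a transfer of two hydrogens from an amine borane to a carbonyl group. Partner A is `[BH3-:4][NH3+:5]`, which bears H5, B4, N5 and H4, and partner B is `C[C@H]([CH:8]=[O:3])C1CCC1`, which bears O3 and C8. In the drawing, H5-O3 and H4-C8 form, while H5-N5 and B4-H4 break, and C8-O3 drops to a single bond.

The forecaster reasoned that the boron-nitrogen bond of the product would repay much of the cost of the two bonds broken. It argued that the branched carbon beside C8 would donate some electron density to the carbonyl carbon and push the barrier up a little. The forecaster thought that an aldehyde carbon would still be more accessible and electrophilic than a ketone carbon. The forecaster expected the transfer from boron to lead, since boron-hydrogen bonds should be long and weak. B4-H4 should therefore be noticeably stretched at the transition state, with H4 still closer to boron than to carbon. The forecaster reasoned that the nitrogen-hydrogen bond would be strong and that O3 would turn basic only as the hydride arrived. The proton transfer should therefore lag, with H5 mostly on N5 and a long H5-O3 contact. The forecaster concluded that a partly moved hydride and a proton still mostly on nitrogen would place the transition state near the middle of the path.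

Now the calculation. For the frontier orbitals of the two partners, the gap from the HOMO of partner B to the LUMO of partner A at B3LYP-D3(BJ)/def2-SVP, 7.1 eV, is larger than the gap from the HOMO of partner A to the LUMO of partner B at B3LYP-D3(BJ)/def2-SVP, 6.6 eV. The saddle point carries a single imaginary frequency of 846i cm-1. Unless something else is named, an energy here is an electronic energy at ωB97M-V/def2-TZVP on geometries from B3LYP-D3(BJ)/def2-SVP in the gas phase, and a barrier is counted from the complex of the two partners. Across the whole step the computed profile has a reaction energy of -19.1 kcal/mol in electronic energy between the minima at the two ends of the path at ωB97M-V/def2-TZVP//B3LYP-D3(BJ)/def2-SVP in the gas phase. For the barrier itself, the calculation gives a barrier of 13.7 kcal/mol in electronic energy above the complex of the two partners at ωB97M-V/def2-TZVP//B3LYP-D3(BJ)/def2-SVP in the gas phase. The blind forecast of 24.0 kcal/mol for the barrier in electronic energy above the complex of the two partners at ωB97M-V/def2-TZVP//B3LYP-D3(BJ)/def2-SVP in the gas phase was 10.3 kcal/mol too high.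

Next come the lengths. On boron, the path opens with a B4-H4 distance of 1.23 Å at the reactant end of the path and arrives at a B4-H4 distance of 1.36 Å at the transition state. The forecast of 1.36 Å for B4-H4 was exactly right, which counts as a hit. The other hydrogen starts with an H5-N5 distance of 1.03 Å at the reactant end of the path and stands at an H5-N5 distance of 1.16 Å at the transition state. O3 ends the path with an H5-O3 distance of 0.97 Å at the product end of the path, and the optimised saddle point has an H5-O3 distance of 1.34 Å at the transition state. The forecast of 1.60 Å for H5-O3 was 0.26 Å too long.

How far have the bonds come? By bond order is meant the Wiberg bond order in the IAO basis, by charge the IAO charge, at B3LYP-D3(BJ)/def2-SVP. The bonds to H4 show a bond order of 0.53 for B4-H4 at the transition state and a bond order of 0.41 for H4-C8. The bonds to H5 show a bond order of 0.58 for H5-N5 and a bond order of 0.31 for H5-O3. In terms of progress, B4-H4 has made 45% of its change in bond order, and H4-C8 has made 43% of its change in bond order. H5-N5 has made 30% of its change in bond order, and H5-O3 has made 31% of its change in bond order. Across the four bonds the calculation reports a synchronicity of 0.88 at the transition state, and on average the four forming and breaking bonds stand at 37% of their change in bond order at the transition state. Along the path the bonds change in one stage. Concerning the place of the saddle point on the path, the blind forecast that the transition state would be central does not hold: the saddle point is early.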